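In `COC(=O)[C@@]1(CO)C[C@H:2]2[CH:9]=[N:6][C@@H:8]1[N:4]=[N:5]2`, C8 is bonded to N4, to the imine nitrogen N6 and to the quaternary carbon that carries the methyl ester and the hydroxymethyl group. C2 is bonded to N5, to the imine carbon C9 and to a ring methylene. N4 and N5 are joined by a double bond, and they bridge C2 and C8.

The whole step as drawn is `COC(=O)[C@@]1(CO)C[C@H:2]2[CH:9]=[N:6][C@@H:8]1[N:4]=[N:5]2>>COC(=O)[C@@]1(CO)C[CH:2]=[CH:9][N:6]=[CH:8]1.[N:5]#[N:4]`. The step drawn here, read from left to right, is a retro-Diels-Alder loss of dinitrogen from the bicyclic adduct of an azine and an alkene. Two bonds break, C2-N5 and N4-C8, and N4 with N5 leaves as dinitrogen. C2-C9 rises to a double bond, C8-N6 rises to a double bond, N4-N5 rises to a triple bond, and N6-C9 drops to a single bond.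

From the structures one would expect the two breaking bonds to behave differently. The forecaster reasoned that N6 could stabilise positive character at C8 as N4-C8 lengthened. It expected N4-C8 to stretch earlier, and it thought C2-N5 would come behind. The forecaster concluded that this polarised path should still pass through a single transition state and no stable intermediate. The forecaster argued that the strong nitrogen-nitrogen triple bond should make the step run strongly downhill, and it judged that the transition state should stand central. The forecaster also judged the height of the barrier from what thermal loss of nitrogen should demand.

Now to the calculation. Unless something else is named, barriers are counted from the minimum at the reactant end of the path and given in electronic energy, in the gas phase, at B3LYP-D3(BJ)/def2-SVP. Charges are IAO charges and bond orders are Wiberg bond orders in the IAO basis.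

The atoms to watch along the path are C2 and C8, with their bonds to N5 and N4. In the calculation, 2% into the stretch of the path in which the bonds change, the electronic energy at B3LYP-D3(BJ)/def2-SVP in the gas phase stands at 1.4 kcal/mol above the minimum at the reactant end of the path; C2-N5 is 1.58 Å long (bond order 0.87), N4-C8 is 1.57 Å long (0.87).

Where does the transition state lie? 27% of the stretch of the path in which the bonds change lies before the transition state.

Return to C2-N5 and N4-C8 at that place on the path. 27% into the stretch of the path in which the bonds change, the electronic energy at B3LYP-D3(BJ)/def2-SVP in the gas phase stands at 7.6 kcal/mol above the minimum at the reactant end of the path; C2-N5 is 1.84 Å long (bond order 0.57), N4-C8 is 1.81 Å long (0.58).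

From the point at 27% of that stretch the energy has 41.8 kcal/mol yet to fall to the minimum at the product end of the path. The calculation finds a reaction energy of -34.2 kcal/mol between the minima at the two ends of the path, in electronic energy at B3LYP-D3(BJ)/def2-SVP in the gas phase.

How high is the climb? The calculation gives a barrier of 11.2 kcal/mol above the minimum at the reactant end of the path, in electronic energy at ωB97M-V/def2-TZVP//B3LYP-D3(BJ)/def2-SVP in the gas phase. Along the path itself the climb comes to a barrier of 7.6 kcal/mol above the minimum at the reactant end of the path, in electronic energy at B3LYP-D3(BJ)/def2-SVP in the gas phase. The blind forecast of 30.0 kcal/mol for the barrier in electronic energy above the minimum at the reactant end of the path at B3LYP-D3(BJ)/def2-SVP in the gas phase proved 22.4 kcal/mol too high.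

Do C2-N5 and N4-C8 change one after the other, or side by side? The blind forecast that N4-C8 would change before C2-N5 along the path does not hold: along the path C2-N5 and N4-C8 change together. C2-N5 reaches half of its change at 33% of the stretch of the path in which the bonds change, and N4-C8 reaches half of its change at 35% of that stretch. C2-N5 and N4-C8 are about equally far along at the transition state.

On the place of the transition state, the blind forecast that the transition state would be central does not hold: at the transition state the two breaking bonds stand, on average, at 39% of their change in bond order; under 40% counts as early and over 60% as late, so it is early; the per cent of the stretch measures something else, the place on the way.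

The blind forecast that the path would run in one stage holds: the path runs in one stage.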